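Take the reaction as drawn: `COC(OC)[C:2]#[C:4][CH2:3][O:8][S:7]C>>COC(OC)[C:2](=[C:4]=[CH2:3])[S@:7](C)=[O:8]`. What sits on the reacting atoms? C2 carries a dimethoxymethyl group, C3 is a methylene joined to O8, and O8 is joined to S7, which bears a methyl group. C2-S7 forms and C3-O8 breaks, while C4-C3 and S7-O8 each rise to a double bond and C2-C4 drops from a triple to a double bond. The reacting atoms C2, C4, C3, O8 and S7 form a ring of five atoms at the transition state.

Now make one change. Replace the group on C2 with an oxazol-2-yl ring, joined through its carbon between the ring nitrogen and the ring oxygen, and you have `C[S:7][O:8][CH2:3][C:4]#[C:2]c1ncco1`. The change stands on C2 itself, an atom that gains a bond.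

What would you expect from the structures alone? The forecaster reasoned that the saturated carbon of the dimethoxymethyl group cannot conjugate with the pi system at C2. It reasoned that the oxazol-2-yl ring should conjugate with the alkyne in the reactant, and that it should conjugate more effectively with the forming double bond of the allene. The forecaster thought that the ring would stabilize the transition state more than the linear reactant. The forecaster concluded that the oxazol-2-yl member should have the lower barrier, and it judged that the gap should stay small in a concerted step that is not strongly polar.

The setting, unless another is named: electronic energy, ωB97M-V/def2-TZVP//B3LYP-D3(BJ)/def2-SVP, the gas phase, with a barrier measured from the minimum at the reactant end of the path. On the direction of the effect, the blind forecast that the oxazol-2-yl member would have the lower barrier holds: the barrier in electronic energy above the minimum at the reactant end of the path at ωB97M-V/def2-TZVP//B3LYP-D3(BJ)/def2-SVP in the gas phase for the oxazol-2-yl member, 14.7 kcal/mol, is lower than that for the dimethoxymethyl member, 17.4 kcal/mol. The blind forecast of 1.5 kcal/mol for the gap by which the oxazol-2-yl member would lie below the other, both barriers taken in electronic energy above the minimum at the reactant end of the path at ωB97M-V/def2-TZVP//B3LYP-D3(BJ)/def2-SVP in the gas phase, came out 1.2 kcal/mol too small, which counts as a hit. What does the one change do to the barrier? The barrier in electronic energy above the minimum at the reactant end of the path at ωB97M-V/def2-TZVP//B3LYP-D3(BJ)/def2-SVP in the gas phase of the oxazol-2-yl member lies 2.7 kcal/mol below that of the dimethoxymethyl member.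

Now look inside each transition state. By bond order is meant the Wiberg bond order in the IAO basis, by charge the IAO charge, at B3LYP-D3(BJ)/def2-SVP. The changed group stands on C2, so begin with C2-S7 and then take C3-O8. The two members are about the same in the C2-S7 distance, the C3-O8 distance, the charge on C2, the charge on C3 and the charge on O8, all at the transition state. How evenly do those two bonds change? At the transition state of the dimethoxymethyl member, C3-O8 is less advanced than C2-S7, and at the transition state of the oxazol-2-yl member, C3-O8 is less advanced than C2-S7. Where on the path does each saddle point sit? The transition state of the dimethoxymethyl member is central, and the transition state of the oxazol-2-yl member is late.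

Turn next to S7, the atom that gains the new bond to C2. At that atom, the charge on S7 at the transition state of the oxazol-2-yl member, 0.83 e, is more positive than that at the transition state of the dimethoxymethyl member, 0.79 e. Where does the step end? The reaction energy in electronic energy between the minima at the two ends of the path at ωB97M-V/def2-TZVP//B3LYP-D3(BJ)/def2-SVP in the gas phase for the oxazol-2-yl member, -5.9 kcal/mol, is lower than that for the dimethoxymethyl member, -4.2 kcal/mol.

Now set one more pair of barriers beside those you have seen. The dimethoxymethyl member has a 19.2 kcal/mol barrier in electronic energy above the minimum at the reactant end of the path at B3LYP-D3(BJ)/def2-SVP in the gas phase for the dimethoxymethyl member, and the oxazol-2-yl member has an 18.0 kcal/mol barrier in electronic energy above the minimum at the reactant end of the path at B3LYP-D3(BJ)/def2-SVP in the gas phase for the oxazol-2-yl member.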